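In `CC(=O)[N-:2][N+:7](C)=[CH2:6]`, N2 carries an acetyl group and a formal negative charge. Its neighbour N7 carries a methyl group and a formal positive charge, and a double bond joins N7 to the methylene carbon C6. In `COC[CH:9]=[CH2:3]`, C3 is a terminal methylene carbon, and C9, doubly bonded to it, carries one hydrogen and a methoxymethyl group.

What does the reaction make of these two molecules? As drawn, it is `CC(=O)[N-:2][N+:7](C)=[CH2:6].COC[CH:9]=[CH2:3]>>COC[C@H:9]1[N:2](C(C)=O)[N:7](C)[CH2:6][CH2:3]1`.

Which bonds change? The atoms N2, N7 and C6 make a chain of three with N2 and C6 at its ends, and C3 and C9 make a unit of two. C6-C3 forms between the two methylene carbons. N2-C9 forms between the nitrogen with the acetyl group and the carbon with the methoxymethyl group. These two new bonds form in the same step. C6-N7 drops to a single bond, and C3-C9 drops to a single bond.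

What does the product look like? In `COC[C@@H:9]1[CH2:3][CH2:6][N:7](C)[N:2]1C(C)=O`, the five atoms N2, N7, C6, C3 and C9 make up a five-membered ring with the two nitrogens adjacent. The formal charges on N2 and N7 are gone, and the product is a neutral molecule. C9 is now a stereocentre, bonded to N2, C3, its hydrogen and the methoxymethyl group.

What stays as it is? The acetyl group on N2, the methyl group on N7 and the methoxymethyl group on C9 come through unchanged, and the two nitrogens remain bonded to each other as drawn. C6 and C3 are methylene carbons on both sides of the arrow, and C9 keeps its one hydrogen.

What shape does the saddle point take? The transition state located by the calculation has the exo shape.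

How high is that saddle point?

No structure was relaxed in a solvent: each number there rests on single points at the gas-phase geometries and is set against the gas phase; energies are electronic, at B3LYP-D3(BJ)/def2-SVP, the barrier counted from the complex of the two partners; 0.5 kcal/mol or less counts as about the same. The calculation gives this step a barrier of 9.4 kcal/mol in the gas phase.

For acetonitrile, the conductor-like model raises the barrier by 0.6 kcal/mol; SMD raises it by 0.6 kcal/mol. For toluene, the conductor-like model raises the barrier by 0.3 kcal/mol; SMD raises it by 0.2 kcal/mol: both count as about the same as in the gas phase. Between the two solvents in the conductor-like model the barrier differs by 0.3 kcal/mol, which counts as about the same.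

By charge is meant the IAO charge. The labelled atoms are N2, N7, C6, C3 and C9 as drawn: C6-C3 and N2-C9 form at them, and C6-N7 and C3-C9 each drop to a single bond. The labelled atoms bear 0.18 e less charge, whatever its sign, at the transition state than at the reactant end of the path. Take 100 steps computed alike whose labelled atoms bear over 0.10 e less charge, signs aside, at the transition state: acetonitrile in the conductor-like model lowers the barrier in 31 of them, leaves it about the same in 38 and raises it in 31; this step is among the 31 with the higher barrier; in SMD acetonitrile raises this step's barrier.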